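Start with the bonds: in `CC[C:3](/[CH:6]=[N:8]/C(F)F)=[N+:7]=[N-:2]>>CC[c:3]1[cH:6][n:8](C(F)F)[n:2][n:7]1` one bond has to be made, N8-N2, and none has to be broken. The step drawn here, read from left to right, is a ring closure of an alpha-diazoimine to a 1,2,3-triazole.

Read the left side with me. C3 carries the ethyl group and the diazo unit, with N7 as its central nitrogen, formally positive, and N2 as its terminal nitrogen, formally negative. C3 is also joined to C6, and C6 is joined by a double bond to N8, which bears the difluoromethyl group. Follow the chain N2, N7, C3, C6, N8 and you have five atoms with a nitrogen at each end. Join N2 to N8 and a ring closes.

Now the right side, `CC[c:3]1[cH:6][n:8](C(F)F)[n:2][n:7]1`. Its ring has five members, three of them nitrogen atoms in a row, and no formal charge remains. You can do the bookkeeping yourself. N8 has two neighbours on the left, C6 and the carbon of the difluoromethyl group, and three on the right, where N2 is added. N2 has one neighbour on the left, N7, and two on the right. C3 keeps its ethyl group and C6 keeps its hydrogen. Keep an eye as well on C6-C3, drawn single on the left, and on N8-C6, C3-N7 and N7-N2, all drawn double there; on the right each of them is a bond of the ring.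

Before we walk the path, two conventions. By bond order is meant the Wiberg bond order in the IAO basis, by charge the IAO charge. What follows is electronic energy at B3LYP-D3(BJ)/def2-SVP in the gas phase, with each barrier counted from the minimum at the reactant end of the path, wherever nothing else is named. Along the path the bonds change in one stage.

Where does the transition state lie? The transition state lies at 36% of the stretch of the path in which the bonds change. How far has the bond change come there? Judged by how far the bond change has come at the transition state, 25% (under 40% early, over 60% late), the transition state is early; the per cent of the stretch says where it lies on the way, which is another measure. And what do you see at N8-N2 at that point? Once 36% of the stretch of the path in which the bonds change lies behind, the electronic energy at B3LYP-D3(BJ)/def2-SVP in the gas phase has come to 8.9 kcal/mol above the minimum at the reactant end of the path; N8-N2 measures 2.18 Å (bond order 0.36).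

How high is the barrier, then? The climb comes out as a barrier that comes to 8.9 kcal/mol above the minimum at the reactant end of the path, in electronic energy at B3LYP-D3(BJ)/def2-SVP in the gas phase. Beside it stands a barrier that comes to 10.4 kcal/mol above the minimum at the reactant end of the path, in electronic energy at ωB97M-V/def2-TZVP//B3LYP-D3(BJ)/def2-SVP in the gas phase.

At which point of the stretch has N8-N2 come to the middle of its change? N8-N2 reaches half of its change at 62% of the stretch of the path in which the bonds change. And what has become of N8-N2 near the close of that stretch? Once 97% of the stretch of the path in which the bonds change lies behind, the electronic energy at B3LYP-D3(BJ)/def2-SVP in the gas phase has come to 8.4 kcal/mol below the minimum at the reactant end of the path; N8-N2 measures 1.45 Å (bond order 1.11).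

At 97% of that stretch the path is not yet at its end: the energy there lies 8.9 kcal/mol above the minimum at the product end of the path. The step as a whole has a -17.3 kcal/mol reaction energy between the minima at the two ends of the path, in electronic energy at B3LYP-D3(BJ)/def2-SVP in the gas phase.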